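How high is the barrier for `c1occc1CC[C@@]1([OH:4])[C@@H]([C@@H](O)[C@H]([C@H]2C(C)(CCC[C@]12C)C)O)C.[n+:7]1(ccc(N2CCCC2)cc1)[C:2](=O)C(C)C.CC([O-:9])=O>>c1cocc1CC[C@@]1([O:4][C:2](=O)C(C)C)[C@H](C)[C@@H](O)[C@H]([C@@H]2[C@@]1(CCCC2(C)C)C)O.O=C([OH:9])C.C1N(CCC1)c1cc[n:7]cc1`, and how do the bonds look at the saddle point?

Let us go through it slowly. The forecaster reasoned that in the gas phase the reactants would lie as a tight ion pair, with the acetate held close to the pyridinium. The forecaster was given the structures, the bonds that change, the method and the questions, and no number.

Now read the labels. O4 carries H4 and sits on a ring carbon that bears no hydrogen. C2 is the carbonyl carbon of the isobutyryl group, and it is bonded to N7, the positively charged ring nitrogen. O9 is an oxygen of the acetate. In kind, the step is an acyl transfer from an acyl pyridinium ion to an alcohol, with a carboxylate taking the proton. O4-C2 and H4-O9 form, while C2-N7 and O4-H4 break.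

The forecaster expected the tight pairing to stabilise the reactants, so that much of the electrostatic attraction would be spent before the barrier. The forecaster judged the main cost to be bringing a tertiary oxygen to C2. It reasoned that the isopropyl group on the acyl carbon would add to that cost. The pyridinium was thought to be an excellent leaving group. The pyrrolidine ring was thought to make C2 somewhat less electrophilic. The forecaster reasoned that the barrier would exceed that of a less encumbered alcohol, but that the reactive acyl donor should keep it low.

For the geometry, the forecaster reasoned that C2-N7 should be stretched and unbroken at the saddle point, because that acyl-nitrogen bond would be weak in the reactant. The forecaster expected H4 to be shared between O4 and O9, and it reasoned that acetate would be a weaker base in the gas phase than an alkoxide. That picture would stretch O4-H4.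

Now for what the calculation gives. The source of the energies and coordinates is the neural network potential OrbMol v2. The potential was fitted to ωB97M-V/def2-TZVPD. A small network taught on like steps at the potential's target DFT level adjusted the electronic energies and left the geometries unchanged. The measure is gas-phase electronic energy, from the starting minimum; at the reactant end the molecules form one complex.

For the whole step the computation gives a -25.6 kcal/mol reaction energy from one end of the path to the other, the products staying together as one complex. The height of the step comes out as a barrier of 24.2 kcal/mol. The blind guess of 14.0 kcal/mol for the barrier lies 10.2 kcal/mol under the calculated value. One conformer and arrangement of the partners was followed, and a lower one may exist.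

Next, the geometry. GFN2-xTB provided the Wiberg bond orders. On the oxygen side of C2, the computed saddle point has O4-C2 measuring 1.84 Å in the transition state and O4-C2 with a bond order of 0.47. The product has O4-C2 at 1.33 Å at the path's end. Around the proton, the saddle point holds H4-O9 at 1.07 Å at the transition state and H4-O9 with a bond order of 0.63. The product has H4-O9 of length 1.02 Å at the path's product end.

Turn now to the ring nitrogen. The reactant has C2-N7 at 1.46 Å at the path's reactant end, and the saddle point has a C2-N7 separation of 1.56 Å at the transition state. The forecast of 1.70 Å for C2-N7 is 0.14 Å longer than the calculated value. The same structure carries C2-N7 with a bond order of 0.78.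

One bond remains, the one between O4 and H4. The saddle point carries O4-H4 with a bond order of 0.19. In lengths, the reactant has O4-H4 of length 0.98 Å at the path's reactant end, and the saddle point has O4-H4 of length 1.43 Å in the transition state. The forecast of 1.25 Å for O4-H4 is 0.18 Å shorter than the calculated value. Electronic energies contain no zero-point energy, while a hydrogen moves in this step. A hydrogen bond that is not drawn joins the former H4 to N7 at the end. A hydrogen bond that is not drawn joins a hydroxyl hydrogen that stays on its atom to a carbonyl oxygen (two bonds from O9) at the end. At the end of this path the pyridine has left the carbon; a shallow tetrahedral adduct on the way is not ruled out at the reference level.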